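`C[C:8]1([NH2:1])C[CH2:7]1.[O:3]=[CH2:4]`

Look at the drawing first. The amine partner is built on a three-membered carbon ring. One ring carbon, C8, carries both a methyl group and the amino nitrogen N1, and H1 is one of the hydrogens on N1. Next to C8 in the ring sits the methylene carbon C7. The other partner is a bare carbonyl group, with O3 double-bonded to the methylene carbon C4. The reaction as drawn is `C[C:8]1([NH2:1])C[CH2:7]1.[O:3]=[CH2:4]>>[H]/[N:1]=[C:8](/C)C[CH2:7][O:3][CH3:4]`.

Compare the two sides and the bookkeeping is plain. C4-H1 forms and C7-O3 forms. N1-H1 breaks and C7-C8 breaks, so the ring opens. C8-N1 rises to a double bond and C4-O3 drops to a single bond. The two partners end up as one open chain, with an imine at one end and a methyl ether at the other. H1, N1, C8, C7, O3 and C4 make up a ring of six atoms at the transition state.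

What should such a step cost? The forecaster reasoned that delivering a hydrogen from nitrogen onto the carbonyl carbon would go against the polarity of that group. It argued that C7-C8 would be hard to break and that oxygen attack on a saturated carbon would add to the bill. The forecaster thought that the new carbon-oxygen bond and the methyl group on C8 would pay back only part of that cost.

The forecaster expected N1-H1 to lengthen first, with the hydrogen still away from C4. It reasoned that the developing imine would push at the nitrogen end, and that C4 would become receptive only once O3 had begun to bond to C7. The forecaster reasoned that bond breaking and bond making would be balanced in cost, and that the transition state would lie near the middle of the path. It expected the four bonds to change at different rates. It expected the ring opening and the carbon-oxygen bond to run ahead and the hydrogen transfer to finish afterwards, giving a path of two stages through its single transition state.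

Now the calculation. For everything that comes next, energies are given in electronic energy at B3LYP-D3(BJ)/def2-SVP in the gas phase, unless something else is named, and a barrier is counted from the complex of the two partners. The bond orders are of Wiberg's kind, in the IAO basis and the charges are IAO charges.

H1 has N1 and C4 to choose from, and C7 has C8 and O3, so those four contacts are the ones to read along the path. Start near the beginning of the stretch. At 2% of the stretch of the path in which the bonds change the electronic energy at B3LYP-D3(BJ)/def2-SVP in the gas phase is 19.8 kcal/mol above the complex of the two partners, with C4-H1 at 2.08 Å (bond order 0.02), C7-O3 at 2.32 Å (0.05), N1-H1 at 1.02 Å (0.90), C7-C8 at 1.71 Å (0.83).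

Now go to the top of the climb. Where does the transition state lie? The transition state lies at 49% of the stretch of the path in which the bonds change. The blind forecast that the transition state would be central holds: judged by how far the bond changes have come, the transition state is central.

The climb to that point comes out as a barrier of 55.2 kcal/mol in electronic energy above the complex of the two partners at B3LYP-D3(BJ)/def2-SVP in the gas phase. Right beside it stands a barrier of 67.8 kcal/mol in electronic energy above the complex of the two partners at ωB97M-V/def2-TZVP//B3LYP-D3(BJ)/def2-SVP in the gas phase. On the height of the climb, the blind forecast of 44.0 kcal/mol for the barrier in electronic energy above the complex of the two partners at B3LYP-D3(BJ)/def2-SVP in the gas phase lies 11.2 kcal/mol under the calculated value.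

Do the bonds change together or one after the other? Take the moving hydrogen. N1-H1 reaches half of its change at 49% of the stretch of the path in which the bonds change, and C4-H1 reaches half of its change at 50% of that stretch. At the transition state, N1-H1 and C4-H1 are about equally far along. The blind forecast that N1-H1 would change before C4-H1 along the path stays open: the calculation does not settle it.

Now the heavy atoms around C7. C7-C8 reaches half of its change at 42% of the stretch of the path in which the bonds change, and C7-O3 reaches half of its change at 52% of that stretch. At the transition state, C7-O3 is less advanced than C7-C8. As for the shape of the whole path, the blind forecast that the path would run in two stages does not hold: the path runs in one stage.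

The four contacts are worth one more reading past the top of the climb. At 74% of the stretch of the path in which the bonds change the electronic energy at B3LYP-D3(BJ)/def2-SVP in the gas phase is 37.9 kcal/mol above the complex of the two partners, with C4-H1 at 1.12 Å (bond order 0.84), C7-O3 at 1.92 Å (0.77), N1-H1 at 1.72 Å (0.10), C7-C8 at 2.23 Å (0.08). The point at 74% of that stretch is not the path's end: its energy stands 60.3 kcal/mol above the minimum at the product end of the path. For the whole step the calculation gives a -22.4 kcal/mol reaction energy in electronic energy between the minima at the two ends of the path at B3LYP-D3(BJ)/def2-SVP in the gas phase.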